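Two molecules stand on the left. In `C/[N:5]=[N+:7](\C)[N-:8]C(=O)C(F)(F)F` three nitrogens form a chain, N5, N7 and N8. N5 and N7 each carry a methyl group and are joined by a double bond. N7 bears a formal positive charge and N8 a formal negative charge. N8 also carries a trifluoroacetyl group: its carbonyl carbon is bonded to N8 and to a trifluoromethyl group. In `C[C:6](C)=[CH2:3]` C3 is a methylene end, joined by a double bond to C6, and C6 bears two methyl groups.

Written out whole, the reaction is `C/[N:5]=[N+:7](\C)[N-:8]C(=O)C(F)(F)F.C[C:6](C)=[CH2:3]>>C[N:5]1[N:7](C)[N:8](C(=O)C(F)(F)F)[C:6](C)(C)[CH2:3]1`.

As drawn, from left to right, this step is a 1,3-dipolar cycloaddition of an azimine to an alkene.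

What stands on the right? The product `C[N:5]1[N:7](C)[N:8](C(=O)C(F)(F)F)[C:6](C)(C)[CH2:3]1` is one molecule with a ring of five atoms, three nitrogens and two carbons, in the sequence N5, N7, N8, C6, C3. Every bond of this ring is drawn single, and the product carries no formal charges.

Which bonds are new? Two bonds form. N5-C3 joins the methylene end to the methyl-bearing nitrogen at one end of the chain. N8-C6 joins the carbon with its two methyl groups to the nitrogen with the trifluoroacetyl group.

Which bonds are gone? None is lost outright, and no atom leaves its partner. Two double bonds are affected instead: N5-N7 drops to a single bond, and C3-C6 drops to a single bond.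

Reaction energies are differences between the separate, relaxed molecules of the two sides; both levels are run on one set of geometries, from B3LYP-D3(BJ)/def2-SVP; the comparison is of electronic energies in the gas phase.

The reaction energy of this step is -45.1 kcal/mol at M06-2X/def2-TZVP, -47.1 kcal/mol at ωB97M-V/def2-TZVP; the shift is -2.0 kcal/mol.

Over 232 counted steps of this class, the shift has a median of -2.1 kcal/mol, eight of ten from -2.6 kcal/mol to -1.2 kcal/mol; this step is among those counted and lies inside that span.

Given a further step of the class, the estimate of the reaction energy at ωB97M-V/def2-TZVP is the value at M06-2X/def2-TZVP less 2.1 kcal/mol, allowing 0.9 kcal/mol (how far the span above reaches from its median); that margin is on the change of level alone.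

This step by the rule: -45.1 kcal/mol less 2.1 kcal/mol comes to -47.2 kcal/mol; the value computed at ωB97M-V/def2-TZVP is -47.1 kcal/mol, 0.1 kcal/mol away, inside the margin.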